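What did the forecaster have in hand, and what was missing? It had two drawn molecules, the product, the list of bonds that change, and the name of the method. It had no geometry, no energy and no orbital. To fix the names: partner A is `COC(=O)[C:5](C#N)=[N+:3]=[N-:6]`, which bears N3, C5 and N6, and partner B is `[CH:8]#[C:2]CO`, which bears C2 and C8. The product is `COC(=O)[C@:5]1(C#N)[N:3]=[N:6][CH:8]=[C:2]1CO`, a ring of five atoms as drawn. C5 carries the ester group and the cyano group, C2 carries the hydroxymethyl group, and C8 carries only a hydrogen. Two bonds form, C5-C2 and N6-C8.

From the two groups on C5 the forecaster reasoned that the empty orbital of the diazo compound would be the one to count. It thought that the alkyne would offer no polarity to meet it. Such a pairing was expected to cost a real barrier, and the forecaster reasoned that joining two molecules into one ring would add to the free energy. On the lengths, the forecaster argued that C5-C2 should stay the longer of the two new bonds, because both of its carbons bear substituents. It expected N6-C8 to be the shorter one, since C8 is the open end of the alkyne. With both distances pictured in the usual range of a bond in the making, the forecaster concluded that the saddle point should be central.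

What has to be known before anything else? Whether the stationary point is a saddle point at all: the optimised structure has a single imaginary frequency of 483i cm-1, and the reacting atoms form a ring of five atoms. Where does the carbon-carbon contact stand? The geometry shows a C5-C2 distance of 2.28 Å at the transition state. On this contact, the forecast of 2.32 Å for C5-C2 is 0.04 Å longer than the calculated value and counts as a hit. And the contact between nitrogen and carbon? Here the structure has an N6-C8 distance of 2.12 Å. The forecast of 2.24 Å for N6-C8 is 0.12 Å longer than the calculated value and counts as a hit.

A distance alone does not tell how much bonding is present, and that needs a definition: by bond order is meant the Wiberg bond order in the IAO basis, by charge the IAO charge, at B3LYP-D3(BJ)/def2-SVP. On that scale the bond order of N6-C8 at the transition state, 0.35, is larger than that of C5-C2, 0.28. How far is each along its own way? C5-C2 stands at 29% of its change in bond order at the transition state, and N6-C8 stands at 32% of its change in bond order. On average the two forming bonds stand at 30% of their change in bond order. As to the place of the saddle point on the path, the blind forecast that the transition state would be central does not hold: this is an early transition state.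

Which orbital pair lies closer? In the computed orbital energies, the gap from the HOMO of partner A to the LUMO of partner B at B3LYP-D3(BJ)/def2-SVP, 7.8 eV, is larger than the gap from the HOMO of partner B to the LUMO of partner A at B3LYP-D3(BJ)/def2-SVP, 4.5 eV.

How high is the climb? A convention comes before the number: the level is B3LYP-D3(BJ)/def2-TZVP//B3LYP-D3(BJ)/def2-SVP in the gas phase and the energies are given in free energy (harmonic, 1 atm), unless something else is named; a barrier is counted from the complex of the two partners. The other end of the path lies at a -24.1 kcal/mol reaction energy in free energy (harmonic, 1 atm) between the minima at the two ends of the path at B3LYP-D3(BJ)/def2-TZVP//B3LYP-D3(BJ)/def2-SVP in the gas phase. For the climb itself the calculation gives a barrier of 27.5 kcal/mol in free energy (harmonic, 1 atm) above the complex of the two partners at B3LYP-D3(BJ)/def2-TZVP//B3LYP-D3(BJ)/def2-SVP in the gas phase. Against that number, the blind forecast of 26.0 kcal/mol for the barrier in free energy (harmonic, 1 atm) above the complex of the two partners at B3LYP-D3(BJ)/def2-TZVP//B3LYP-D3(BJ)/def2-SVP in the gas phase lies 1.5 kcal/mol under the calculated value and counts as a hit. For steps of this kind the more reliable ωB97M-V/def2-TZVP puts the reaction energy about 8 kcal/mol lower than B3LYP-D3(BJ)/def2-TZVP does, which would make it about -32 kcal/mol in free energy for this step.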